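`COc1ccccc1[C@@:7]1(C)[CH2:9][C:1](=O)[N:2]1C`

The bonds to look at are C9-C1 and C7-N2, in `COc1ccccc1[C@@:7]1(C)[CH2:9][C:1](=O)[N:2]1C>>COc1ccccc1[C:7](C)=[CH2:9].C[N:2]=[C:1]=O`. As drawn, from left to right, this step is a [2+2] cycloreversion of a beta-lactam to an alkene and an isocyanate.

What is the starting molecule? It is a four-membered ring of C7, C9, C1 and N2. C1 is a carbonyl carbon, with its oxygen outside the ring, and it is bonded to N2 on one side and to C9 on the other. N2 carries a methyl group. C9 is a methylene carbon with two hydrogens, lying between C1 and C7.

What sits at C7? This ring carbon has four neighbours: N2, C9, a methyl group and an aryl ring. The aryl ring is a benzene ring with a methoxy group ortho to C7. C7 is a stereocentre, drawn with one defined configuration.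

Which bonds change? C9-C1 breaks and C7-N2 breaks in the same step, and the ring opens into two molecules.

What is new in the products? C9-C7 rises to a double bond: C9 is now a terminal methylene end, and C7 an alkene carbon bearing the methyl group and the aryl ring. N2-C1 rises to a double bond: C1 now has double bonds to N2 and to its oxygen, and N2 bears the methyl group.

In this class one molecule passes through the saddle point; its barriers here are measured from the reactant at its lowest located minimum, at B3LYP-D3(BJ)/def2-SVP, gas phase, on that level's own geometries and harmonic frequencies. The energy that vibrations keep at absolute zero, the zero-point energy, differs between starting point and saddle point: that difference is added to the electronic barrier. This step's barrier goes from 45.7 kcal/mol in electronic energy to 42.9 kcal/mol with zero-point energy: by -2.8 kcal/mol. The corrections of 46 counted steps of the class have a median of -3.3 kcal/mol; four fifths lie from -3.5 kcal/mol to -2.5 kcal/mol; the step told here lies inside that range. The electronic barrier of a further step, lowered by 3.3 kcal/mol, estimates the barrier with zero-point energy; the margin, 0.8 kcal/mol, was enough for at least four in five counted steps. Applied here the rule yields 42.4 kcal/mol, the calculation 42.9 kcal/mol; that leaves 0.5 kcal/mol, which is inside the margin.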